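Which groups sit on the reacting atoms of `[H]/N=[C:7](C)\[N:9]=[C:3](\NC)[NH2:1]>>CN[C:3]#[N:9].[H]/N=[C:7](/C)[NH2:1]`? C7 carries a methyl group and a doubly bonded imine nitrogen with its hydrogen. C3 carries a methylamino group and the amino nitrogen N1, which has two hydrogens. N9 has no hydrogen and bridges the two carbons, by a single bond to C7 and a double bond to C3.

In this step, as in every member of its class, a carbon-nitrogen bond forms, two carbon-nitrogen bonds break and a carbon-nitrogen double bond becomes a triple bond; the members are steps that start from one molecule, all from a public data set and recomputed here. The sorting looks at the changing bonds and at which of them share an atom, at nothing beyond in the molecule; the members hold up to 9 non-hydrogen atoms.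

Which bonds change, and between which atoms? The amino nitrogen N1 passes from one carbon to the other: C3-N1 breaks and C7-N1 forms. N9 parts from C7 as N9-C7 breaks, and C3-N9 rises to a triple bond.

What shape do the reacting atoms take at the saddle point? There C3, N1, C7 and N9 form a ring of four atoms.

What comes out of the one molecule? Two molecules do. In methylcyanamide, N9 is the end atom of a cyano group on the methylamino nitrogen. In acetamidine, C7 now bears N1 as its amino group, beside its methyl group and imine nitrogen.

Geometries from B3LYP-D3(BJ)/def2-SVP; on them electronic energies in the gas phase, barriers from the minimum at the reactant end of the path.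

-0.7 kcal/mol: by so much this step's barrier moves from B3LYP/def2-SVP, 79.7 kcal/mol, to B3LYP-D3(BJ)/def2-SVP, 79.0 kcal/mol. Eight of ten of the 36 steps of its class computed alike show a move between -1.7 kcal/mol and -0.1 kcal/mol, with a median of -0.8 kcal/mol: this step lies inside that span. A median move of -0.8 kcal/mol is less than the scatter around it: the allowance counts for more than the median; what carries over to a next step computed alike is the barrier at B3LYP/def2-SVP plus the class's median, with an allowance of 0.9 kcal/mol, as an estimate of the barrier at B3LYP-D3(BJ)/def2-SVP: of the steps counted, eight of ten or more bear that out. This step's own barriers, 79.7 kcal/mol at B3LYP/def2-SVP and 79.0 kcal/mol at B3LYP-D3(BJ)/def2-SVP, differ by 0.7 kcal/mol; the class's median added gives a sum of 78.9 kcal/mol, 0.1 kcal/mol away: within the allowance. This step is one of the 36 steps counted.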